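`[Ni:3](<-[C:2]1N(C=CN1c1c(C)cc(cc1C)C)c1c(cc(cc1C)C)C)([CH2:6][CH2:4]c1c(n(c(c1)-c1nnc(-c2ccc(N)cc2)o1)C)Br)[Cl:5]>>[NiH:3]<-1(<-[C:2]2N(c3c(cc(C)cc3C)C)C=CN2c2c(C)cc(C)cc2C)([Cl:5])<-[CH2:6]=[CH:4]1c1cc(n(c1Br)C)-c1oc(-c2ccc(cc2)N)nn1`

Start at the far end of the drawing, with the phenyl ring carrying an amino group. That ring is bonded to an oxadiazole ring, and the oxadiazole is bonded to a pyrrole ring. The pyrrole has a methyl group on its nitrogen and a bromine on the ring carbon beside that nitrogen. The neighbouring ring carbon is bonded to C4, which carries H4 and is bonded to C6. C6 is bonded to Ni3, and there the walk ends. Both energies and geometries were taken from a neural network potential, OrbMol v2. In the starting complex Ni3 bears a dimesityl imidazolylidene carbene and chloride. What happens here is the loss of a beta hydrogen from a nickel alkyl to the metal. As the drawing has it, Ni3-H4 forms while C4-H4 breaks; C4 joins Ni3 as part of the bound alkene. On the end side, the three rings of the chain appear unchanged, and the bromine and the methyl group stay where they were.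

Now for what the drawing leaves open. What is H4 doing at the start, before it leaves C4? At the start H4 and C4 are held by Ni3 in an agostic contact that is not drawn. How are the groups arranged around Ni3 at each end, and does anything reshuffle? On Ni3, C6 lies opposite C2 at the start and the former H4 opposite Cl5 at the end; forms with the ligands rearranged were not computed.

Next, the shape at the three points. How far does H4 travel toward Ni3? Ni3-H4 is 1.61 Å in the first minimum, 1.45 Å at the saddle point and 1.44 Å in the second minimum. What about the bond it leaves? C4-H4 is 1.23 Å in the first minimum. No length is given for C4-H4 in the transition state, where the method is less certain. How far is C4 from the metal at the start? Ni3-C4 is 2.11 Å in the first minimum. What happens to the link between C6 and C4, the future alkene? C6-C4 is 1.48 Å in the first minimum, 1.40 Å in the transition state and 1.36 Å in the second minimum. And the bond from C6 to the metal? In the first minimum Ni3-C6 is 1.89 Å, at the saddle point 1.99 Å. What do the chloride and the carbene do meanwhile? Ni3-Cl5 is 2.18 Å in the first minimum, 2.25 Å in the transition state and 2.28 Å in the second minimum. In the first minimum Ni3-C2 is 1.95 Å, at the saddle point 1.91 Å, in the second minimum 1.87 Å.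

On to the energies. OrbMol v2 imitates ωB97M-V/def2-TZVPD; a small network taught at this level on similar steps corrected its electronic energies. Which spin state do they belong to? The complex was taken as a singlet throughout. Numbers mean gas-phase electronic energy, counted from the first minimum. The path passes through a saddle point 2.0 kcal/mol above the start. The path was followed from a single initial conformer. The second minimum sits 1.9 kcal/mol below the first.

How do I read these energies? In one direction, forward or back, the barrier is near the error of the method. Zero-point energy is missing from the electronic energies, while a hydrogen moves in this step. And what about the neighbours of this step? Just this step of the cycle was computed.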